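Read the bonds to be made and broken straight off the drawing: `C1CC([C@@H:7]([F:5])[CH2:6][SiH3:8])C1>>[F:5][SiH3:8].C1CC([CH:7]=[CH2:6])C1`. As drawn, from left to right, this step is a four-centre beta-elimination of a 2-substituted ethylsilane. Which bond has to be made? Si8-F5 forms, between the silicon and the fluorine. Which bonds have to be broken? Si8-C6 breaks, and C7-F5 breaks. You start from one molecule, `[F:5][C@@H:7]([CH2:6][SiH3:8])C1CCC1`, with a two-carbon chain between the fluorine and the silyl group. What sits at the reacting atoms? C7 carries F5, one hydrogen and a cyclobutyl group, and it is a stereocentre as drawn. C6 is a methylene carbon joined to C7 and Si8. Si8 carries three hydrogens. And what do you end with? You get two molecules: `[F:5][SiH3:8]`, where Si8 now bears F5 beside its three hydrogens, and `[CH2:6]=[CH:7]C1CCC1`, where C6-C7 rises to a double bond and C6 is a terminal methylene end. One level throughout, B3LYP-D3(BJ)/def2-SVP, geometries and harmonic frequencies included; 298.15 K, an ideal gas at 1 atm; in this class one molecule passes through the saddle point; each barrier is taken from the reactant at its lowest located minimum. The Gibbs free energy of activation is the electronic barrier plus the changes in zero-point energy and thermal enthalpy, plus the entropy term, which is minus the temperature times the change in entropy. In free energy the barrier of this step reads 31.9 kcal/mol, in electronic energy 33.5 kcal/mol: they differ by the correction, -1.6 kcal/mol. 138 steps of the class are counted: their median correction is -1.3 kcal/mol, and four of five run from -2.0 kcal/mol to -0.7 kcal/mol; this step's correction lies inside that range. With 1.3 kcal/mol taken off, the electronic barrier met the barrier in free energy within 0.7 kcal/mol in at least four of five counted steps; the same serves for a further step of the class. What the median correction gives here, 32.2 kcal/mol, misses the computed 31.9 kcal/mol by 0.3 kcal/mol: inside the margin.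

How often such an estimate holds was counted on some computed cases of the class; for further cases it may hold less often.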